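`C[C:8]#[N+:5][S-:3].C[C:6](C)=[CH:1]CC#N>>C[C:8]1=[N:5][S:3][C:6](C)(C)[C@@H:1]1CC#N`

`N#CC[C:8]#[N+:5][S-:3].C[C:6](C)=[CH:1]CC#N>>C[C:6]1(C)[S:3][N:5]=[C:8](CC#N)[C@H:1]1CC#N`

The two reactions drawn here belong to one class: read from left to right, each is a 1,3-dipolar cycloaddition of a nitrile sulfide to an alkene.

Same in both: the alkene, with C6 and C1 joined by a double bond. C6 carries two methyl groups; C1 carries one hydrogen and a cyanomethyl group. The other partner is the nitrile sulfide, a chain of C8, N5 and S3: C8 is triple-bonded to N5, N5 has the positive formal charge, and S3, singly bonded to N5, has the negative one. For the methyl member and the cyanomethyl member alike, two bonds form: C8-C1 and S3-C6. Nothing is drawn as breaking. C1-C6 drops to a single bond. C8-N5, triple in the nitrile sulfide, is drawn double in the product. Now the one change, and it's on the nitrile sulfide: the group on C8 is methyl in the methyl member and cyanomethyl in the cyanomethyl member. Note the position: directly on C8, a reacting atom that gains the bond to C1. In the cyanomethyl group, a methylene carbon is attached to C8 and the cyano group hangs on that methylene. Each product is a neutral five-membered ring of three carbons, one nitrogen and one sulfur. Around the ring run C8, N5, S3, C6 and C1. The methyl member's product has methyl on C8 and cyanomethyl on C1; the cyanomethyl member's product has cyanomethyl on both.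

The two barriers have the same kind of zero: the separated molecules; no lower barrier is named where the two lie within 1.0 kcal/mol; both levels use one set of geometries, optimised at B3LYP-D3(BJ)/def2-SVP; the barriers are given in electronic energy, in the gas phase. At M06-2X/def2-TZVP the calculation gives 12.2 kcal/mol for the methyl member and 8.2 kcal/mol for the cyanomethyl member; the gap is 4.0 kcal/mol, and the lower barrier is the cyanomethyl member's. At ωB97M-V/def2-TZVP the barrier is 10.9 kcal/mol for the methyl member and 6.9 kcal/mol for the cyanomethyl member, a gap of 4.0 kcal/mol with the cyanomethyl member as the lower. The change from M06-2X/def2-TZVP to ωB97M-V/def2-TZVP moves the methyl member's barrier by -1.3 kcal/mol and the cyanomethyl member's by -1.3 kcal/mol; the gap, the cyanomethyl member's barrier less the methyl member's, stays at -4.0 kcal/mol: unchanged to the tenth. Across 1,039 counted pairs of 586 reactions in this class, a barrier's move has a median size of 1.3 kcal/mol, a gap's move one of 0.3 kcal/mol, and eight of ten gaps move by no more than 0.5 kcal/mol; among the 696 pairs with a called gap at M06-2X/def2-TZVP the order is the same at ωB97M-V/def2-TZVP for 641, the other way round for none and too close to call for 55; this pair is one of those counted. As for a further pair of this class, the gap at M06-2X/def2-TZVP carries over to ωB97M-V/def2-TZVP as it is, within 0.5 kcal/mol in eight cases of ten; the barriers themselves move at least twice as far: 1.3 kcal/mol in the median against 0.3 kcal/mol; these numbers leave aside how near either level comes to the truth. For this pair the gap's move is 0.0 kcal/mol: within the 0.5 kcal/mol that covers eight cases of ten; the pair's order holds: the cyanomethyl member has the lower barrier at M06-2X/def2-TZVP and at ωB97M-V/def2-TZVP.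

How often such an estimate holds was counted on some computed cases of the class; for further cases it may hold less often.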